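In `O[CH:7]=[CH2:3].C#C[C:9](=O)[CH:6]=C>>C#C[C:9](=O)[CH2:3][CH:7](O)[CH:6]=C` the bonds to be made are C7-C6 and C3-C9, and the bond to be broken is C9-C6. Its class: steps of two public data sets, computed anew, in which bonds between the same elements form, break and change their order in the same pattern. One reactant is ethenol, `O[CH:7]=[CH2:3]`: two carbons joined by a double bond, with C7 bearing a hydroxyl group and one hydrogen, and C3 a methylene end with two hydrogens. The other reactant is a ketone, `C#C[C:9](=O)[CH:6]=C`. Its carbonyl carbon C9 bears the oxygen, an ethynyl group and a vinyl group. C6 is the vinyl carbon attached to C9; it carries one hydrogen and a double bond to a terminal methylene. The reacting atoms are C7, C6, C9 and C3, and at the saddle point they form a ring of four atoms. C9-C6 is lost, which parts the vinyl group from the carbonyl carbon. C7-C6 forms, joining that vinyl group to the hydroxyl-bearing carbon of ethenol. C3-C9 forms, joining the methylene end of ethenol to the carbonyl carbon. C7-C3 drops to a single bond, and the two carbons of ethenol remain bonded to each other, now standing between C9 and C6. Every hydrogen stays on the atom that bears it in the reactants. The carbonyl group, the ethynyl group, the hydroxyl group and the terminal double bond of the vinyl group stay as drawn. The product, `C#C[C:9](=O)[CH2:3][CH:7](O)[CH:6]=C`, is an open chain with two new carbon-carbon single bonds: C9 bears the methylene C3 in place of the vinyl group, and C7 bears the vinyl group beside its hydroxyl group and hydrogen. The geometries come from B3LYP-D3(BJ)/def2-SVP; the barriers, electronic energies in the gas phase, count from the separated molecules. The barrier of this step: 65.6 kcal/mol at B3LYP/def2-SVP; 59.0 kcal/mol at B3LYP-D3(BJ)/def2-SVP; the move, -6.6 kcal/mol. Among the 189 steps of its class computed alike the median move is -7.1 kcal/mol; between -8.6 kcal/mol and -5.6 kcal/mol lie eight of ten: this step lies inside that span. In eight of ten or more of these steps the class's median, added to the barrier at B3LYP/def2-SVP, gave the barrier at B3LYP-D3(BJ)/def2-SVP to within 1.5 kcal/mol: on a next step of the class computed alike allow for that much. On this step itself 65.6 kcal/mol with the median added gives 58.5 kcal/mol, 0.5 kcal/mol from the 59.0 kcal/mol at B3LYP-D3(BJ)/def2-SVP: within that allowance; with nothing added the two barriers lie 6.6 kcal/mol apart; this step is itself among the 189 steps counted.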